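`C[N+:2](=[CH2:6])[N-:5]C(=O)C(F)(F)F.N#CC[C:9]#[CH:8]>>C[N:2]1[CH2:6][C:9](CC#N)=[CH:8][N:5]1C(=O)C(F)(F)F`

`C[N+:2](=[CH2:6])[N-:5]C(=O)C(F)(F)F.Clc1cccc([C:9]#[CH:8])c1>>C[N:2]1[CH2:6][C:9](c2cccc(Cl)c2)=[CH:8][N:5]1C(=O)C(F)(F)F`

As drawn, from left to right, either reaction is a 1,3-dipolar cycloaddition of an azomethine imine to an alkyne.

One change separates the two drawings: the group on C9 of the alkyne, which is cyanomethyl in the cyanomethyl member and 3-chlorophenyl in the 3-chlorophenyl member. The azomethine imine is the same molecule in both. N2 carries a methyl group, is doubly bonded to the methylene carbon C6 and singly bonded to N5. N2 has the formal plus charge and N5 the formal minus charge, and N5 bears the trifluoroacetyl group. The other partner is a terminal alkyne, with C8 as the end carbon carrying hydrogen and C9 as the inner carbon. In the cyanomethyl member, C9 holds a methylene carrying a cyano group. In the 3-chlorophenyl member, C9 is bonded straight to a benzene ring, with the chlorine meta to that attachment.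

The bond changes are shared by both members: C6-C9 forms, N5-C8 forms, and nothing breaks as drawn. C6-N2 drops to a single bond. C9-C8 is drawn triple in the alkyne and double in the product. The varied group sits directly on a reacting atom: C9, which takes on the new bond to C6.

Each product is a neutral five-membered ring with two bonded nitrogens and one ring double bond. Going round, the ring runs N2, C6, C9, C8, N5. N2 keeps its methyl group, N5 its trifluoroacetyl group, and C9 its cyanomethyl or 3-chlorophenyl group.

Each structure is the one optimised at B3LYP-D3(BJ)/def2-SVP, whatever the level of its energy; both members' barriers are counted from the separated molecules; electronic energy and the gas phase apply to every barrier here; two barriers that lie 1.0 kcal/mol or less apart count as too close to call.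

At B3LYP/def2-SVP one finds a barrier of 13.6 kcal/mol for the cyanomethyl member and of 15.6 kcal/mol for the 3-chlorophenyl member: the cyanomethyl member has the lower barrier, by 2.0 kcal/mol.

The cyanomethyl member's barrier stands at 5.4 kcal/mol and the 3-chlorophenyl member's at 7.2 kcal/mol at B3LYP-D3(BJ)/def2-SVP: the cyanomethyl member has the lower barrier, by 1.8 kcal/mol.

The cyanomethyl member's barrier moves by -8.2 kcal/mol from B3LYP/def2-SVP to B3LYP-D3(BJ)/def2-SVP, the 3-chlorophenyl member's by -8.4 kcal/mol; taken as the 3-chlorophenyl member's barrier less the cyanomethyl member's, the gap is +2.0 kcal/mol at B3LYP/def2-SVP and +1.8 kcal/mol at B3LYP-D3(BJ)/def2-SVP, a move of 0.2 kcal/mol.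

With 99 pairs of 121 reactions of this class counted, 8.1 kcal/mol is the median size of a barrier's move and 0.5 kcal/mol that of a gap's; eight of ten gaps move by 0.9 kcal/mol or less; 69 of the pairs have a gap that is called at B3LYP/def2-SVP: at B3LYP-D3(BJ)/def2-SVP the order is kept in 63 of these, turned round in none and too close to call in 6; this pair is among those counted.

If a further pair of this class is in question, carry the gap over from B3LYP/def2-SVP to B3LYP-D3(BJ)/def2-SVP unchanged and allow 0.9 kcal/mol, which covers eight cases of ten; the barriers themselves move at least twice as far: 8.1 kcal/mol in the median against 0.5 kcal/mol; how true either level is lies outside these numbers.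

Here the gap moves by 0.2 kcal/mol, which is within the allowance of 0.9 kcal/mol; the cyanomethyl member has the lower barrier at B3LYP/def2-SVP and at B3LYP-D3(BJ)/def2-SVP alike: the order holds.

How often such an estimate holds was counted on some computed cases of the class; for further cases it may hold less often.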